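Notes for later: one ring closure, one saddle point, several levels. The drawing comes first: `C[C-:6]([CH:9]=[CH2:7])[N+:2](c1ccco1)=[CH2:5]>>C[C:6]1=[CH:9][CH2:7][CH2:5][N:2]1c1ccco1`. C6 carries a methyl group, N2 and a vinyl group whose atoms are C9 and C7, with C7 as the terminal methylene. N2 carries the furan ring and is doubly bonded to C5, a methylene end. Formal charges as drawn: minus on C6, plus on N2. So the chain runs C5, N2, C6, C9, C7, and its two ends are both methylene carbons.

As drawn, from left to right, this step is a 1,5-electrocyclisation of a C-vinyl azomethine ylide.

Now the right-hand side. C5-C7 forms, and that is the one new bond. N2-C5 drops to a single bond, C6-C9 rises to a double bond, and C9-C7 drops to a single bond. The ring in the product has five atoms, N2, C6, C9, C7 and C5, with the methyl group on C6 and the furan ring on N2, and the formal charges are gone.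

The saddle point and the minima on both sides were optimised at B3LYP-D3(BJ)/def2-SVP in the gas phase, and every other level below is a single point on those structures. Two things are open. How high is the barrier to closing C5-C7? And how far does that number differ from level to level? Convention for everything below: unless the sentence names something else, read every energy as electronic energy at B3LYP-D3(BJ)/def2-SVP in the gas phase and every barrier as measured from the reactant at its lowest located minimum.

The ring closure has a barrier that comes to 8.5 kcal/mol above the reactant at its lowest located minimum, in electronic energy at B3LYP-D3(BJ)/def2-SVP in the gas phase. The step as a whole comes with a reaction energy that comes to -46.4 kcal/mol between the reactant and the product, each at its lowest located minimum, in electronic energy at B3LYP-D3(BJ)/def2-SVP in the gas phase.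

Basis set next. Same functional, other basis set, same structures: what comes out? Single points on those geometries give a barrier that comes to 7.8 kcal/mol above the reactant at its lowest located minimum, in electronic energy at B3LYP-D3(BJ)/6-31G(d)//B3LYP-D3(BJ)/def2-SVP in the gas phase. The step as a whole comes with a reaction energy that comes to -47.6 kcal/mol between the reactant and the product, each at its lowest located minimum, in electronic energy at B3LYP-D3(BJ)/6-31G(d)//B3LYP-D3(BJ)/def2-SVP in the gas phase. Set against B3LYP-D3(BJ)/def2-SVP, B3LYP-D3(BJ)/6-31G(d)//B3LYP-D3(BJ)/def2-SVP moves the barrier, counted from the reactant at its lowest located minimum, by 0.7 kcal/mol: the two values count as about the same; both barriers are in electronic energy in the gas phase.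

Now the functional and the basis set are both other ones, starting with M06-2X/def2-TZVP. Here the ring closure has a barrier that comes to 9.4 kcal/mol above the reactant at its lowest located minimum, in electronic energy at M06-2X/def2-TZVP//B3LYP-D3(BJ)/def2-SVP in the gas phase. The step as a whole comes with a reaction energy that comes to -49.8 kcal/mol between the reactant and the product, each at its lowest located minimum, in electronic energy at M06-2X/def2-TZVP//B3LYP-D3(BJ)/def2-SVP in the gas phase. Set against B3LYP-D3(BJ)/def2-SVP, M06-2X/def2-TZVP//B3LYP-D3(BJ)/def2-SVP moves the barrier, counted from the reactant at its lowest located minimum, by 0.9 kcal/mol: the two values count as about the same; both barriers are in electronic energy in the gas phase.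

Then another functional with that same basis set: ωB97X-D/def2-TZVP. The ring closure has a barrier that comes to 8.5 kcal/mol above the reactant at its lowest located minimum, in electronic energy at ωB97X-D/def2-TZVP//B3LYP-D3(BJ)/def2-SVP in the gas phase. The step as a whole comes with a reaction energy that comes to -51.9 kcal/mol between the reactant and the product, each at its lowest located minimum, in electronic energy at ωB97X-D/def2-TZVP//B3LYP-D3(BJ)/def2-SVP in the gas phase. Set against B3LYP-D3(BJ)/def2-SVP, ωB97X-D/def2-TZVP//B3LYP-D3(BJ)/def2-SVP moves the barrier, counted from the reactant at its lowest located minimum, by 0.0 kcal/mol: the two values count as about the same; both barriers are in electronic energy in the gas phase.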